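Start with me at the reactant end, where the two partners lie side by side and every bond is still as drawn. One partner is `[CH:1]#[N+:4][CH2-:3]`: a chain of three atoms, with nitrogen N4 in the middle carrying the formal positive charge, C1 at one end and the methylene carbon C3, with the formal negative charge, at the other. The second partner is `C[C:5](C)=[CH2:9]`, an alkene whose carbon C5 bears two methyl groups and whose other carbon, C9, is a plain methylene end. The product is `C[C:5]1(C)[CH:1]=[N:4][CH2:3][CH2:9]1`, a ring of five atoms.

What has to happen to get there? Read the labels. C1-C5 forms, and C3-C9 forms. C5-C9 drops to a single bond, C1-N4 drops from a triple to a double bond, and both formal charges are gone in the ring. You can see all of that from the drawings alone.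

What the drawings leave open is the timing and the price. Do the two new bonds change together or one after the other? Where on the path does the transition state lie? How high is the barrier?

Two conventions come next, and then we walk. On bonding, bond orders are Wiberg bond orders in the IAO basis. On energies, unless something else is named, an energy here is an electronic energy at B3LYP-D3(BJ)/def2-SVP in the gas phase, and a barrier is counted from the complex of the two partners.

Now look at the two gaps between the partners, from C1 to C5 and from C3 to C9, near the start of the stretch. In the calculation, 4% into the stretch of the path in which the bonds change, the electronic energy at B3LYP-D3(BJ)/def2-SVP in the gas phase stands at 7.6 kcal/mol above the complex of the two partners; C1-C5 is 2.72 Å long (bond order 0.06), C3-C9 is 2.74 Å long (0.06).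

Where is the top of the hill? The computed path says that the transition state lies at 32% of the stretch of the path in which the bonds change. By the bonds themselves, judged by how far the bond changes have come, the transition state is early. Which of the two gaps has closed further there? You find that at the transition state, C3-C9 and C1-C5 are about equally far along.

And the price? The saddle point stands for a 12.4 kcal/mol barrier in electronic energy above the complex of the two partners at B3LYP-D3(BJ)/def2-SVP in the gas phase. With the second method on the same geometries you get a 14.1 kcal/mol barrier in electronic energy above the complex of the two partners at ωB97M-V/def2-TZVP//B3LYP-D3(BJ)/def2-SVP in the gas phase.

Walk on past the top, and keep your eye on the same two distances and their bond orders, now on the product side. Here 74% into the stretch of the path in which the bonds change, the electronic energy at B3LYP-D3(BJ)/def2-SVP in the gas phase stands at 17.5 kcal/mol below the complex of the two partners; C1-C5 is 1.97 Å long (bond order 0.74), C3-C9 is 1.98 Å long (0.82).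

Compare that point with the one near the start for yourself; the lengths, the bond orders and the energy are all there to be read.

One question is still waiting. Is there any pause on the way, any place where one bond is made and the other is left waiting? On the form of the route, the path runs in one stage. And for the sequence of the two new bonds, the answer is that along the path C3-C9 and C1-C5 change together.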